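Student: How does the hydrogen in `C=C(/C=C\C)c1ccccn1` get from the methyl group to the methylene end, and how high is the climb?

Tutor: Start with what the drawing shows, here with labels: `c1ccc([C:3](=[CH2:4])/[CH:8]=[CH:5]\[CH3:7])nc1`. C3 carries a pyridyl ring, attached through the ring carbon next to the nitrogen, and a double bond to the terminal methylene carbon C4. C3 is also joined by a single bond to C8. C8 is doubly bonded to C5, and C5 bears the methyl carbon C7, on which H7 sits. The methyl group and C3 stand on the same side of that double bond. In the product, `c1ccc(/[C:3]([CH3:4])=[CH:8]/[CH:5]=[CH2:7])nc1`, the former H7 sits on C4, which has become a methyl group, and C7 has become a terminal methylene. Read the bonds one at a time. H7-C7 breaks. H7-C4 forms. C7-C5 rises to a double bond, and so does C8-C3. C5-C8 drops to a single bond, and C3-C4 does likewise. The pyridyl ring is drawn the same on both sides of the arrow.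

What would one expect from the structures alone? A forecaster who saw no number reasoned that the chain could bring H7 within reach of C4, so that the hydrogen would slide across while the double bonds shift. It reasoned that the hydrogen must leave a strong bond to carbon, and it expected a high barrier for that reason. The pyridyl group was thought to be a spectator that would trim the barrier only slightly. The forecaster argued that both ends of the chain are carbons and that the pyridyl group should unbalance them only mildly. The breaking and the making of the bonds to H7 should therefore run together, with the hydrogen expected roughly midway between the two carbons at the top. The forecaster concluded that the transition state would be central and that the path would pass over one saddle point in one stage.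

Now walk along the path. Two conventions come before anything else. For the energies, unless something else is named, an energy here is an electronic energy at B3LYP-D3(BJ)/def2-SVP in the gas phase, and a barrier is counted from the minimum at the reactant end of the path. For the bonding, the bond orders are of Wiberg's kind, in the IAO basis and the charges are IAO charges.

Look at H7 where the energy peaks, and ask how it stands to each of its two carbons: at 49% of the stretch of the path in which the bonds change the electronic energy at B3LYP-D3(BJ)/def2-SVP in the gas phase is 32.9 kcal/mol above the minimum at the reactant end of the path, with H7-C4 at 1.43 Å (bond order 0.46), H7-C7 at 1.42 Å (0.47). The height of this point is the climb you asked about, which comes out as a 32.9 kcal/mol barrier in electronic energy above the minimum at the reactant end of the path at B3LYP-D3(BJ)/def2-SVP in the gas phase. A single-point energy on the same geometries yields a 37.8 kcal/mol barrier in electronic energy above the minimum at the reactant end of the path at ωB97M-V/def2-TZVP//B3LYP-D3(BJ)/def2-SVP in the gas phase. On that height, the blind forecast of 34.0 kcal/mol for the barrier in electronic energy above the minimum at the reactant end of the path at B3LYP-D3(BJ)/def2-SVP in the gas phase came out 1.1 kcal/mol too high, which counts as a hit.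

Where does the top lie among the bond changes? The blind forecast that the transition state would be central holds: judged by how far the bond changes have come, the transition state is central.

Next, keep your eye on the same two distances close to the product end of the stretch, where at 95% of the stretch of the path in which the bonds change the electronic energy at B3LYP-D3(BJ)/def2-SVP in the gas phase is 14.3 kcal/mol above the minimum at the reactant end of the path, with H7-C4 at 1.11 Å (bond order 0.89), H7-C7 at 2.00 Å (0.06).

As for the sequence of the two bonds to H7, the blind forecast that the two bonds would change together along the path is left without a verdict here. That leaves the shape of the whole path: the forecast that the path would run in one stage holds: the path has a single stage.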